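`COC/[CH:7]=[S+:8]/[O-:5].CC(=O)[C:9]#[CH:3]`

Two bonds have to be made in this reaction, C7-C9 and O5-C3, and you can read them off `COC/[CH:7]=[S+:8]/[O-:5].CC(=O)[C:9]#[CH:3]>>COC[C@H:7]1[S:8][O:5][CH:3]=[C:9]1C(C)=O`. As drawn, from left to right, this step is a 1,3-dipolar cycloaddition of a sulfine (a thiocarbonyl oxide) to an alkyne. Let us take the partners in turn. What is `COC/[CH:7]=[S+:8]/[O-:5]`? It is the sulfine, with C7 doubly bonded to S8 and O5 attached to S8. S8 carries the formal positive charge and O5 the formal negative one. Besides S8, C7 bears a hydrogen and a methoxymethyl group. And what is `[CH:3]#[C:9]C(C)=O`? It is the alkyne, with a triple bond between C9 and C3. C3 is the terminal carbon and bears a hydrogen, while C9 bears the acetyl group. Which ends meet? You join C7, the carbon of the sulfine, to C9, the alkyne carbon with the acetyl group, and you join O5 to C3, the alkyne carbon with the hydrogen. What has to give way? As drawn, nothing breaks outright in this step. C7-S8 drops to a single bond, C9-C3 drops to a double bond, and S8-O5 is drawn single on both sides. At the saddle point the reacting atoms C7, S8, O5, C3 and C9 form a ring of five atoms. And what do you have in the product, `COC[C@H:7]1[S:8][O:5][CH:3]=[C:9]1C(C)=O`? You have a new ring of five atoms, closed by C7-C9 and O5-C3, and the formal charges are gone. C7 is now a stereocentre, and S8 is a neutral sulfur between C7 and O5. Barriers from the separated molecules, in electronic energy, in the gas phase, on geometries optimised at B3LYP-D3(BJ)/def2-SVP. Between B3LYP-D3(BJ)/def2-SVP and ωB97M-V/def2-TZVP this step's barrier moves by +12.2 kcal/mol: from 2.6 kcal/mol to 14.8 kcal/mol. Over 511 steps of the class, computed alike, that change has a median of +10.6 kcal/mol; its middle eight tenths run from +9.5 kcal/mol to +11.7 kcal/mol: this step lies over the upper end of that span. What to allow for on a next step of this class computed alike: 1.1 kcal/mol around the barrier at B3LYP-D3(BJ)/def2-SVP with the class's median added, as in eight of ten or more of these steps. On this step itself 2.6 kcal/mol with the median added gives 13.2 kcal/mol, 1.6 kcal/mol from the 14.8 kcal/mol at ωB97M-V/def2-TZVP: outside that allowance.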